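A: Look at the tert-butyl member as drawn: `CC(C)(C)/[CH:6]=[CH:4]/[CH2:5][B:3](Cl)Cl>>CC(C)(C)[C@@H:6]([CH:4]=[CH2:5])[B:3](Cl)Cl`. The boron carries two chlorines and sits on the methylene carbon C5. C5 is joined to C4, and C4 is double-bonded to C6, which bears the tert-butyl group.
B: And the other member?
A: The same skeleton, `C[Si](C)(C)/[CH:6]=[CH:4]/[CH2:5][B:3](Cl)Cl>>C[Si](C)(C)[C@H:6]([CH:4]=[CH2:5])[B:3](Cl)Cl`, with a trimethylsilyl group on C6 in place of the tert-butyl group.
B: Which bonds change?
A: B3-C6 forms and B3-C5 breaks, while C5-C4 rises to a double bond and C4-C6 drops to a single bond. The boron moves from one end of the allyl unit to the other. The varied group sits directly on an atom that gains a bond.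
B: What would one expect from these structures alone?
A: The forecaster pictured the empty orbital on boron engaging the alkene at C6. It reasoned that the trimethylsilyl group would release electrons into the alkene and make C6 more nucleophilic toward boron. It expected that group to support a partial positive charge on C4 as well. The forecaster thought the long carbon-silicon bond would keep the methyl groups away from the boron. The forecaster expected the tert-butyl group to donate only weakly, and it argued that the quaternary carbon on C6 would resist the arrival of boron. The forecaster expected the trimethylsilyl member to have the lower barrier and guessed a definite figure for the gap.
B: And the barriers?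
A: Energies are given in electronic energy at ωB97M-V/def2-TZVP//B3LYP-D3(BJ)/def2-SVP in the gas phase, unless something else is named, and a barrier is counted from the reactant at its lowest located minimum. On the direction of the effect, the blind forecast that the trimethylsilyl member would have the lower barrier holds: the barrier in electronic energy above the reactant at its lowest located minimum at ωB97M-V/def2-TZVP//B3LYP-D3(BJ)/def2-SVP in the gas phase for the trimethylsilyl member, 19.0 kcal/mol, is lower than that for the tert-butyl member, 21.5 kcal/mol. The blind forecast of 4.0 kcal/mol for the gap by which the trimethylsilyl member would lie below the other, both barriers taken in electronic energy above the reactant at its lowest located minimum at ωB97M-V/def2-TZVP//B3LYP-D3(BJ)/def2-SVP in the gas phase, came out 1.5 kcal/mol too large, which counts as a hit.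
B: Stated from one member to the other?
A: The barrier in electronic energy above the reactant at its lowest located minimum at ωB97M-V/def2-TZVP//B3LYP-D3(BJ)/def2-SVP in the gas phase of the tert-butyl member lies 2.5 kcal/mol above that of the trimethylsilyl member.
B: The group stands on C6. What does the forming bond B3-C6 look like at the two transition states?
A: In the optimised structures, B3-C6 at the transition state of the trimethylsilyl member, 1.77 Å, is longer than that bond at the transition state of the tert-butyl member, 1.73 Å.
B: Then the bond that breaks, B3-C5?
A: For this bond, B3-C5 at the transition state of the tert-butyl member, 1.89 Å, is longer than that bond at the transition state of the trimethylsilyl member, 1.84 Å.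
B: And how do the two bonds stand within each member?
A: Bond orders are Wiberg bond orders in the IAO basis, at B3LYP-D3(BJ)/def2-SVP. At the transition state of the tert-butyl member, B3-C6 is further along than B3-C5. At the transition state of the trimethylsilyl member, B3-C6 is further along than B3-C5.
B: How much of the change is done overall?
A: The mean share of their change in bond order that the two forming and breaking bonds have made at the transition state of the tert-butyl member, 57%, is larger than that at the transition state of the trimethylsilyl member, 50%.
B: How evenly do the two bonds change?
A: The synchronicity at the transition state of the trimethylsilyl member, 0.85, and that at the transition state of the tert-butyl member, 0.82, are about the same.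
B: Where along the path do the saddle points stand?
A: The transition state is central in both members.
B: Where does the step end?
A: The reaction energy in electronic energy between the separate, relaxed molecules of the two sides at ωB97M-V/def2-TZVP//B3LYP-D3(BJ)/def2-SVP in the gas phase for the trimethylsilyl member, -4.9 kcal/mol, is lower than that for the tert-butyl member, 3.4 kcal/mol.
B: And the barriers from the method that gave the geometries?
A: The barrier in electronic energy above the reactant at its lowest located minimum at B3LYP-D3(BJ)/def2-SVP in the gas phase for the trimethylsilyl member, 21.2 kcal/mol, is lower than that for the tert-butyl member, 23.9 kcal/mol.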